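Start with what sits on the reacting atoms. In the dipole `[CH2:8]=[N+:6](C)[N-:9]C(=O)OC`, N9 carries the negative charge and a methoxycarbonyl group, N6 carries the positive charge and a methyl group, and C8 is a bare methylene end. In the alkyne `[CH:4]#[C:7]SC`, C7 carries a methylthio group and C4 carries only its hydrogen. With labels on the atoms, the step reads `COC(=O)[N-:9][N+:6](C)=[CH2:8].CS[C:7]#[CH:4]>>COC(=O)[N:9]1[N:6](C)[CH2:8][C:7](SC)=[CH:4]1`. As drawn, from left to right, this step is a 1,3-dipolar cycloaddition of an azomethine imine to an alkyne. Two bonds form: C8-C7 and N9-C4. C8-N6 drops to a single bond, and C4-C7 drops from a triple to a double bond. The product `COC(=O)N1C=C(SC)CN1C` has a five-membered ring with the methylthio group on its double bond.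

How hard should this be? The forecaster reasoned that the methylene end C8 should be the electrophilic end of the dipole. The forecaster reasoned that the lone pair on sulfur should make C4 the more nucleophilic alkyne carbon. The forecaster judged that the drawn pairing of C8 with C7 would work against this polarisation. It expected a barrier above that of a perfectly matched pairing. The forecaster thought that the group on N9 would spread out the nitrogen's charge and make the dipole less reactive. For the energy of the whole step, the forecaster reasoned that two pi bonds would give way to two new single bonds. It thought that the charge-separated dipole would be neutralised in the ring. The reaction was expected to release energy on both counts.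

For the figures that now come, unless something else is named, barriers are counted from the separated molecules and given in electronic energy, in the gas phase, at ωB97M-V/def2-TZVP//B3LYP-D3(BJ)/def2-SVP. The calculation gives a 6.1 kcal/mol barrier at ωB97M-V/def2-TZVP//B3LYP-D3(BJ)/def2-SVP in the gas phase, in electronic energy, above the separated molecules. As for the climb, the blind forecast of 15.0 kcal/mol for the barrier in electronic energy above the separated molecules at ωB97M-V/def2-TZVP//B3LYP-D3(BJ)/def2-SVP in the gas phase lies 8.9 kcal/mol over the calculated value.

A chemist should ask where that count begins, since the two partners can settle against each other before they react. The same saddle point can also be quoted as an 11.4 kcal/mol barrier at ωB97M-V/def2-TZVP//B3LYP-D3(BJ)/def2-SVP in the gas phase, in electronic energy, above the complex of the two partners. The distance between the two starting points deserves a look of its own. Counted from the complex of the two partners the barrier in electronic energy at B3LYP-D3(BJ)/def2-SVP in the gas phase is 7.0 kcal/mol higher than counted from the separated molecules. One caution: in a basis of this size each partner borrows the other's basis functions once the two are close, which lowers the complex and the transition state by a few kcal/mol against the separated molecules (basis-set superposition).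

Now keep the structures and change the method. On the geometries optimised at B3LYP-D3(BJ)/def2-SVP, the saddle point's and those of the minima on both sides, the barrier in electronic energy above the separated molecules in the gas phase comes to 2.4 kcal/mol at B3LYP-D3(BJ)/def2-SVP, 5.5 kcal/mol at M06-2X/6-311+G(d,p), 4.0 kcal/mol at M06-2X/6-31G(d), 7.2 kcal/mol at ωB97X-D/6-311+G(d,p) and 6.1 kcal/mol at ωB97M-V/def2-TZVP. Each of the other methods can be set against the one that made the geometries. Going from B3LYP-D3(BJ)/def2-SVP to M06-2X/6-311+G(d,p)//B3LYP-D3(BJ)/def2-SVP, in electronic energy in the gas phase, raises the barrier, counted from the separated molecules, by 3.1 kcal/mol, and going from B3LYP-D3(BJ)/def2-SVP to M06-2X/6-31G(d)//B3LYP-D3(BJ)/def2-SVP, in electronic energy in the gas phase, raises the barrier, counted from the separated molecules, by 1.6 kcal/mol. The remaining comparison concerns the third method. Going from B3LYP-D3(BJ)/def2-SVP to ωB97X-D/6-311+G(d,p)//B3LYP-D3(BJ)/def2-SVP, in electronic energy in the gas phase, raises the barrier, counted from the separated molecules, by 4.8 kcal/mol.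

The last thing varied is what surrounds the molecules. The barrier, counted from the separated molecules, rises by 3.7 kcal/mol on the way from the gas phase into a conductor-like polarizable continuum model of acetonitrile, at B3LYP-D3(BJ)/def2-SVP, in electronic energy, and the barrier, counted from the separated molecules, rises by 2.2 kcal/mol on the way from the gas phase into the SMD (solvation model based on density) continuum model of acetonitrile, at B3LYP-D3(BJ)/def2-SVP, in electronic energy. A further pair of numbers comes next. The barrier, counted from the separated molecules, rises by 2.0 kcal/mol on the way from the gas phase into a conductor-like polarizable continuum model of toluene, at B3LYP-D3(BJ)/def2-SVP, in electronic energy, and the barrier, counted from the separated molecules, moves by 0.6 kcal/mol on the way from the gas phase into the SMD (solvation model based on density) continuum model of toluene, at B3LYP-D3(BJ)/def2-SVP, in electronic energy: the two values count as about the same.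

That leaves the place where the step leads. The step has a reaction energy of -63.8 kcal/mol at ωB97M-V/def2-TZVP//B3LYP-D3(BJ)/def2-SVP in the gas phase, in electronic energy, between the separate, relaxed molecules of the two sides. The blind forecast of -46.0 kcal/mol for the reaction energy in electronic energy between the separate, relaxed molecules of the two sides at ωB97M-V/def2-TZVP//B3LYP-D3(BJ)/def2-SVP in the gas phase lies 17.8 kcal/mol over the calculated value. The path has a reaction energy of -57.8 kcal/mol at ωB97M-V/def2-TZVP//B3LYP-D3(BJ)/def2-SVP in the gas phase, in electronic energy, between the minima at the two ends of the path. The same path also has a reaction energy of -58.1 kcal/mol at B3LYP-D3(BJ)/def2-SVP in the gas phase, in electronic energy, between the minima at the two ends of the path.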